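Start with the ring in `Fc1ccc([C:7]2=[C:5](Cl)[C:3](=[O:6])[C:8](=[O:1])[O:2]2)cc1`. It has five members, four carbons and one oxygen. C8 carries O1 as a carbonyl group and stands between the ring oxygen O2 and C3. C3 carries O6 as a second carbonyl group, so the two carbonyl carbons sit side by side in the ring. Next to C3 comes C5, which bears the chlorine, and C5 is joined by a double bond to C7. C7 bears the para-fluorophenyl group and closes the ring through O2. The ring oxygen thus has two neighbours, C7 on one side and the carbonyl carbon C8 on the other. C8 itself has three partners: O2, C3 and O1.

The step as drawn is `Fc1ccc([C:7]2=[C:5](Cl)[C:3](=[O:6])[C:8](=[O:1])[O:2]2)cc1>>[O+:1]#[C-:8].Fc1ccc([C:7](=[O:2])[C:5](Cl)=[C:3]=[O:6])cc1`. As drawn, from left to right, this step is a loss of carbon monoxide from a furan-2,3-dione to an alpha-oxoketene. Read from the two sides, two bonds break, O2-C8 and C8-C3, and both of them lie at C8. C8 leaves the ring with O1 and stands in `[C-:8]#[O+:1]`, where C8-O1 is drawn as a triple bond. The other product is the open chain `[O:6]=[C:3]=[C:5](Cl)[C:7](=[O:2])c1ccc(F)cc1`. In it O2-C7 rises to a double bond, C5-C7 drops to a single bond and C3-C5 rises to a double bond, which leaves C3 with double bonds to both C5 and O6. The atoms C7, C5 and C3 stay joined in one chain, with O2 at one end and O6 at the other. The chlorine stays on C5 and the aryl group stays on C7.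

The drawn structures name the bonds that change. They leave open how those changes run along the path, and that takes a calculation. The level is B3LYP-D3(BJ)/def2-SVP in the gas phase and the energies are given in electronic energy, unless something else is named; a barrier is counted from the minimum at the reactant end of the path. By bond order is meant the Wiberg bond order in the IAO basis, by charge the IAO charge.

Where on the path does the transition state lie? The place to look is C8, at its two ring bonds, O2-C8 and C8-C3. 49% into the stretch of the path in which the bonds change, the electronic energy at B3LYP-D3(BJ)/def2-SVP in the gas phase stands at 35.2 kcal/mol above the minimum at the reactant end of the path; O2-C8 is 2.10 Å long (bond order 0.23), C8-C3 is 2.07 Å long (0.37). The transition state lies at 55% of the stretch of the path in which the bonds change. Judged by how far the bond changes have come, the transition state is late.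

How high does that transition state stand above the ring compound? The calculation finds a barrier in electronic energy above the minimum at the reactant end of the path at B3LYP-D3(BJ)/def2-SVP in the gas phase that comes to 35.4 kcal/mol. Right beside it stands a barrier in electronic energy above the minimum at the reactant end of the path at ωB97M-V/def2-TZVP//B3LYP-D3(BJ)/def2-SVP in the gas phase that comes to 33.0 kcal/mol.

Do O2-C8 and C8-C3 change together or one after the other? Along the path O2-C8 changes before C8-C3. O2-C8 reaches half of its change at 25% of the stretch of the path in which the bonds change, and C8-C3 reaches half of its change at 44% of that stretch. At the transition state, O2-C8 is further along than C8-C3, and the path has a single stage.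

What remains of the two bonds at C8 beyond the transition state? Look again at C8 and its two neighbours in the ring, O2 and C3. 75% into the stretch of the path in which the bonds change, the electronic energy at B3LYP-D3(BJ)/def2-SVP in the gas phase stands at 34.2 kcal/mol above the minimum at the reactant end of the path; O2-C8 is 2.33 Å long (bond order 0.11), C8-C3 is 2.41 Å long (0.13). The point at 75% of that stretch is not the path's end: its energy stands 8.2 kcal/mol above the minimum at the product end of the path. The step has a reaction energy of 26.0 kcal/mol in electronic energy between the minima at the two ends of the path at B3LYP-D3(BJ)/def2-SVP in the gas phase. This step's reaction energy is better taken from ωB97M-V/def2-TZVP, which on the same geometries gives +18.4 kcal/mol.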